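What the forecaster could see was the pair of drawn structures, the list of bonds that change and the question to be answered; what it could not see was any number from the calculation. The drawings say this much: partner A is `C=C[C:7]#[N+:1][O-:8]`, which bears N1, C7 and O8, and partner B is `[CH2:5]=[C:4](Br)C(=O)OC`, which bears C4 and C5. In partner A the carbon C7 carries a vinyl group and is drawn with a triple bond to N1, which bears a formal positive charge next to the formally negative O8. In partner B the carbon C4 carries a bromine and a methyl ester group, while C5 is a plain methylene end. The product `C=C[C:7]1=[N:1][O:8][CH2:5][C@:4]1(Br)C(=O)OC` contains a five-membered ring. Two new bonds, C7-C4 and O8-C5, close it.

The forecaster reasoned that the filled orbital of partner A would be largest on O8 and that the empty orbital of partner B would be largest on C5. It reasoned that this pairing should draw the oxygen toward the methylene end, while C7 would have to approach a carbon that already carries two substituents. From this the forecaster expected the carbon-oxygen contact to be the tighter of the two at the saddle point and the carbon-carbon contact to be clearly the longer. For the climb the forecaster assumed that the penalty at C4 would be partly offset by the low-lying empty orbital of partner B, and it guessed a barrier on that basis. With both new bonds expected to be still stretched, the forecaster judged that the transition state would be central.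

Geometry comes before energy. At the saddle point the reacting atoms form a ring of five, and the optimised structure has a C7-C4 distance of 2.24 Å at the transition state. On this carbon-carbon contact, the forecast of 2.40 Å for C7-C4 came out 0.16 Å too long. For comparison, the finished ring shows a C7-C4 distance of 1.51 Å at the product end of the path. The second contact appears with an O8-C5 distance of 2.13 Å at the transition state, against an O8-C5 distance of 1.43 Å at the product end of the path. The blind forecast of 2.10 Å for O8-C5 at the transition state came out 0.03 Å too short, which counts as a hit.

The height of the climb needs a convention. Throughout what follows, energies are given in electronic energy at ωB97M-V/def2-TZVP//B3LYP-D3(BJ)/def2-SVP in the gas phase, unless something else is named, and a barrier is counted from the complex of the two partners. A decomposition is available for the saddle point: bending the two molecules into shape costs an electronic distortion energy of partner A of 20.7 kcal/mol at B3LYP-D3(BJ)/def2-SVP in the gas phase and an electronic distortion energy of partner B of 6.1 kcal/mol at B3LYP-D3(BJ)/def2-SVP in the gas phase. Against these stands an electronic interaction energy of -18.9 kcal/mol between the two distorted partners at the transition state at B3LYP-D3(BJ)/def2-SVP in the gas phase. The choice of functional and basis set can be followed on fixed geometries: keeping the structures of the saddle point and of the minima on both sides as B3LYP-D3(BJ)/def2-SVP gave them, the barrier in electronic energy above the complex of the two partners in the gas phase is 15.8 kcal/mol at B3LYP-D3(BJ)/def2-SVP, 14.3 kcal/mol at B3LYP-D3(BJ)/6-31G(d), 17.1 kcal/mol at B3LYP-D3(BJ)/def2-TZVP, 15.9 kcal/mol at PBE0-D3(BJ)/def2-TZVP and 17.8 kcal/mol at ωB97M-V/def2-TZVP. As to the barrier itself, the blind forecast of 13.0 kcal/mol for the barrier in electronic energy above the complex of the two partners at ωB97M-V/def2-TZVP//B3LYP-D3(BJ)/def2-SVP in the gas phase came out 4.8 kcal/mol too low. The ring closure ends with a reaction energy of -40.1 kcal/mol in electronic energy between the minima at the two ends of the path at ωB97M-V/def2-TZVP//B3LYP-D3(BJ)/def2-SVP in the gas phase.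

There remains the question of how far the bonds have come at the top of the climb. In the remaining lines by bond order is meant the Wiberg bond order in the IAO basis, by charge the IAO charge, at B3LYP-D3(BJ)/def2-SVP. The calculation finds that C7-C4 has made 28% of its change in bond order at the transition state, and that O8-C5 has made 33% of its change in bond order. Across the pair, the two forming bonds have made 30% of their change in bond order on average. The exchange of charge between the molecules is also on hand: partner A has given up 0.04 e of charge at the transition state. Concerning the position of the saddle point on the path, the blind forecast that the transition state would be central does not hold: this is an early transition state.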